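`C[NH:6][CH2:2][C@@H:4](C)[O:3]N`

Read off the drawing, a methylamino nitrogen sits on the methylene carbon C2 and an aminooxy oxygen sits on the neighbouring carbon C4: `C[NH:6][CH2:2][C@@H:4](C)[O:3]N>>C[NH:6][C@@H:4](C)[CH2:2][O:3]N`. A class here gathers steps in which the same bonds change; in this step a carbon-nitrogen bond forms, a carbon-oxygen bond forms, a carbon-nitrogen bond breaks and a carbon-oxygen bond breaks; its fellow members are steps that start from one molecule, from two public data sets, recomputed here. The class takes in which changing bonds share an atom and leaves out all else in a structure; in size the members go up to 9 non-hydrogen atoms. The reactant is an open chain, and reactant and product are isomers. Neither molecule carries a formal charge, and neither contains a ring. N6 bears a methyl group and one hydrogen, and C2 is its other neighbour. C2 bears two hydrogens and is joined to C4. C4 is a stereocentre, carrying one hydrogen, a methyl group and O3. O3 bears an amino group, which gives the reactant a second nitrogen. Two bonds break and two form. C4-O3 breaks and C2-N6 breaks, while C4-N6 forms and C2-O3 forms. At the saddle point the reacting atoms C2, N6, C4 and O3 form a ring of four atoms. In the product the methylamino group stands on C4, the carbon with the methyl group, and the aminooxy group stands on the methylene carbon C2. Both barriers count from the minimum at the reactant end of the path, at B3LYP-D3(BJ)/def2-SVP in the gas phase, with geometries and harmonic frequencies of that level; in this class one molecule passes through the saddle point. Zero-point energy is what a molecule's vibrations keep at absolute zero; a barrier takes in its change from starting point to saddle point. This step has an electronic barrier of 83.9 kcal/mol; with zero-point energy it stands at 80.2 kcal/mol: a correction of -3.7 kcal/mol. 104 steps of the class are counted: their median correction is -4.0 kcal/mol, and four of five run from -4.6 kcal/mol to -2.8 kcal/mol; this step's correction lies inside that range. The rule to carry over: electronic barrier less 4.0 kcal/mol gives the barrier with zero-point energy, within 1.2 kcal/mol for at least four in five counted steps. Here: 83.9 kcal/mol less 4.0 kcal/mol leaves 79.9 kcal/mol, against 80.2 kcal/mol computed: 0.3 kcal/mol apart, inside the margin.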